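Student: How close can somebody come to the transition state of this fragmentation with nothing but the drawn structures to go on?

Let us begin with what the forecaster could see. It had the reactant `[H]/[N:1]=[CH:9]/[CH:3]=[CH:8]/[CH:11](N)[CH2:10][OH:7]`, the two products `N/[CH:11]=[CH:8]\[CH:3]=[CH:9]\[NH2:1]` and `[O:7]=[CH2:10]`, the list of bonds that change, and the name of the method. It saw no energy, no length and no bond order from any calculation.

The drawing itself already says a good deal. The hydroxyl hydrogen H7 sits on O7 at one end of the chain, and the imine nitrogen N1 sits at the other end. O7-H7 breaks and N1-H7 forms. C11-C10 breaks, which releases C10 and O7 as formaldehyde. Along the chain, C9-N1 drops to a single bond, C9-C3 rises to a double bond, C8-C3 drops to a single bond, and C11-C8 and C10-O7 each rise to a double bond. The reacting atoms H7, O7, C10, C11, C8, C3, C9 and N1 close a ring of eight.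

Now the forecast. The forecaster reasoned that the imine nitrogen would take up the hydrogen readily. It reasoned that the amino group on C11 would steady that carbon while the carbon-carbon bond stretches. It thought that the amino groups at the two ends of the product diene and the release of a small carbonyl molecule would push the reaction along, so the barrier should sit below that of a plain fragmentation of this type. The forecaster argued that a ring of eight atoms should be costly to organise, which in its view would keep the barrier from being small. For the geometry, the forecaster pictured a stretched carbon-carbon bond and a hydrogen lying between oxygen and nitrogen. It judged that bond making and bond breaking would each be about midway, and it concluded that the transition state would be central.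

Next, the calculation. For the geometry of the saddle point it gives lengths of 1.13 Å for N1-H7 and 1.47 Å for O7-H7 and 1.89 Å for C11-C10 at the transition state. For scale, the same path has O7-H7 at 0.97 Å at the reactant end of the path and C11-C10 at 1.55 Å, and it ends with N1-H7 at 1.02 Å at the product end of the path. The vibration that carries the molecule over the saddle point has a single imaginary frequency of 627i cm-1, and O7-H7 makes up 66% of the stretching of the three forming and breaking bonds in the imaginary mode.

How far has each bond come? A word on definitions: charges are IAO charges and bond orders are Wiberg bond orders in the IAO basis. By the calculation, N1-H7 stands at 70% of its change in bond order at the transition state, and O7-H7 stands at 71% of its change in bond order. For the carbon-carbon bond, C11-C10 stands at 40% of its change in bond order. The calculation also finds that at the transition state, O7-H7 is further along than C11-C10, and that on average the three forming and breaking bonds stand at 61% of their change in bond order at the transition state. As for the course of the whole event, the path runs in one stage.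

How high is the saddle point? The convention comes before the number: barriers are counted from the minimum at the reactant end of the path; unless something else is named they are given in electronic energy, in the gas phase, at B3LYP-D3(BJ)/def2-SVP. The calculation gives a barrier of 40.9 kcal/mol in electronic energy above the minimum at the reactant end of the path at B3LYP-D3(BJ)/def2-SVP in the gas phase. For the balance between the two ends it gives a reaction energy of 6.4 kcal/mol in electronic energy between the minima at the two ends of the path at B3LYP-D3(BJ)/def2-SVP in the gas phase.

Now we can go through the items one at a time. On the height of the barrier: the blind forecast of 33.0 kcal/mol for the barrier in electronic energy above the minimum at the reactant end of the path at B3LYP-D3(BJ)/def2-SVP in the gas phase came out 7.9 kcal/mol too low. On the new bond to nitrogen: the blind forecast of 1.30 Å for N1-H7 at the transition state came out 0.17 Å too long. On the breaking carbon-carbon bond: the forecast of 2.05 Å for C11-C10 came out 0.16 Å too long. On the position of the saddle point along the path: the blind forecast that the transition state would be central does not hold: this is a late transition state. On the same geometries the more reliable ωB97M-V/def2-TZVP gives this step a barrier of 49.8 kcal/mol and a reaction energy of +12.0 kcal/mol.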